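The bonds to make in `C[C:4](=[CH2:7])[C:1](C)=[O:6].C1C[CH:9]=[CH:2]O1>>C[C:4]1=[C:1](C)[O:6][C@H:2]2OCC[C@H:9]2[CH2:7]1` are C7-C9 and O6-C2; none has to break outright. The step drawn here, read from left to right, is a hetero-Diels-Alder reaction of a heterodiene with an alkene.

The heterodiene is `[CH2:7]=[C:4](C)[C:1](C)=[O:6]`, a ketone with a methyl group on the carbonyl carbon C1. The neighbouring carbon C4 carries a second methyl group and the terminal methylene C7. Its four-atom chain runs O6, C1, C4, C7, with the double bonds C1-O6 and C7-C4 at the two ends and the single bond C4-C1 in the middle. So the termini are O6 and C7, and these are the atoms that have to find the alkene.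

The alkene is `[CH:9]1=[CH:2]OCC1`, a five-membered ring holding one oxygen, with C9-C2 as its double bond. C2 bears the ring oxygen and one hydrogen; C9 bears a ring methylene and one hydrogen. Note the pairing as drawn: O6 goes to C2, the carbon with the ring oxygen, and C7 goes to C9.

C1-O6, C7-C4 and C9-C2 each drop to a single bond, and C4-C1 rises to a double bond. The transition state is endo, its reacting atoms forming a ring of six.

New in `C[C:4]1=[C:1](C)[O:6][C@H:2]2OCC[C@H:9]2[CH2:7]1` is a six-membered ring fused to the old five-membered ring along C9-C2, with both methyl groups on its C4-C1 double bond. C2 now bears two oxygens, O6 and the ring oxygen, and C9 now bears C7.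

Geometries from B3LYP-D3(BJ)/def2-SVP; on them electronic energies in the gas phase, barriers from the separated molecules. This step's barrier reads 22.4 kcal/mol at B3LYP/def2-SVP and 13.5 kcal/mol at B3LYP-D3(BJ)/def2-SVP, a move by -8.9 kcal/mol. Over 153 steps of the class, computed alike, that change has a median of -7.4 kcal/mol; its middle eight tenths run from -8.5 kcal/mol to -6.5 kcal/mol: this step lies under the lower end of that span. For a next step of this class computed alike: add the class's median to the barrier at B3LYP/def2-SVP and allow for 1.1 kcal/mol: so near the sum came to the barrier at B3LYP-D3(BJ)/def2-SVP in eight of ten or more of these steps. This step's own sum, 15.0 kcal/mol, misses its barrier at B3LYP-D3(BJ)/def2-SVP by 1.5 kcal/mol: more than the allowance.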